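Let us start with what is drawn on the board: `N#C[C@H:1]1[C:6](=O)[CH:5]=[C:3]1F>>N#C/[CH:1]=[C:3](/F)[CH:5]=[C:6]=O`. On the left we have a four-membered carbon ring with a carbonyl group in it and one double bond in it. Walking round the ring, C1 carries the cyano group and a hydrogen and is a stereocentre. C6, its neighbour, is the carbonyl carbon. C5 carries a hydrogen and is joined by the double bond to C3. C3 carries the fluorine and is bonded to C1.

On the right the ring is gone, and an open chain runs through the same carbons in the order C1, C3, C5, C6. The cyano group still stands on C1, the fluorine still stands on C3, and C6 still holds its oxygen, now with a double bond on each side of it.

The step drawn here, read from left to right, is an electrocyclic ring opening of a cyclobutenone to a vinylketene.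

Setting the two sides against each other gives us the list of changes. C6-C1 breaks. C6-C5 rises to a double bond. C3-C1 rises to a double bond. C5-C3 drops to a single bond.

What is open for us at this point? How high does the path climb on the way from the ring to the chain? Where along the stretch of bond change does the transition state stand? And how does the energy of the chain compare with that of the ring?

We need two conventions on the board before any numbers go up. For the energies, barriers are counted from the minimum at the reactant end of the path; unless something else is named they are given in electronic energy, in the gas phase, at B3LYP-D3(BJ)/def2-SVP. For the bonds, the bond orders are of Wiberg's kind, in the IAO basis.

What does the profile look like overall? The path has a single stage.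

Let us stop on the climb and look at the two atoms of the breaking bond, C6 and C1. 50% into the stretch of the path in which the bonds change, the electronic energy at B3LYP-D3(BJ)/def2-SVP in the gas phase stands at 17.4 kcal/mol above the minimum at the reactant end of the path; C6-C1 is 2.11 Å long (bond order 0.42).

Where, then, is the transition state? The transition state comes at 56% of the stretch of the path in which the bonds change. Judged by how far the bond changes have come, the transition state is central.

And how high is it? The calculation finds a barrier of 17.6 kcal/mol in electronic energy above the minimum at the reactant end of the path at B3LYP-D3(BJ)/def2-SVP in the gas phase. Beside it stands a barrier of 20.3 kcal/mol in electronic energy above the minimum at the reactant end of the path at ωB97M-V/def2-TZVP//B3LYP-D3(BJ)/def2-SVP in the gas phase.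

Now back to the bond that is lost, C6-C1: where in the stretch does it pass the middle of its change? C6-C1 reaches half of its change at 48% of the stretch of the path in which the bonds change.

Next we walk on past the transition state, toward the open chain, with our eyes on the same pair of atoms, C1 and C6. 96% into the stretch of the path in which the bonds change, the electronic energy at B3LYP-D3(BJ)/def2-SVP in the gas phase stands at 7.9 kcal/mol above the minimum at the reactant end of the path; C6-C1 is 2.53 Å long (bond order 0.10). At 96% of that stretch the path is not yet at its end: the energy there lies 19.4 kcal/mol above the minimum at the product end of the path. The step as a whole carries a reaction energy in electronic energy between the minima at the two ends of the path at B3LYP-D3(BJ)/def2-SVP in the gas phase that comes to -11.5 kcal/mol.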